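At the reactant end of the path sits the diazo ketone `C[C@H:9](Br)[C:5](=[O:4])[CH:1]=[N+:7]=[N-:6]`. Read it the way you read any substrate before planning a reaction. C9 is the carbon that carries the bromine, a methyl group and a hydrogen. It is bonded to the carbonyl carbon C5, which holds O4. C5 is joined to C1, the carbon with one hydrogen, and C1 carries the diazo group, N7 and then N6, with a formal plus on N7 and a formal minus on N6. The molecule is an open chain, and no ring appears at either end.

The product end is the ketene `C[C@H:9](Br)[CH:1]=[C:5]=[O:4]` and dinitrogen, `[N:7]#[N:6]`. Now compare the two drawings and do the bookkeeping. C1-N7 breaks, and that releases the two nitrogen atoms as a molecule of their own. C9-C5 breaks and C9-C1 forms, so the carbon with the bromine moves across from C5 to C1. C5-C1 rises to a double bond, and N7-N6 ends up as the triple bond of dinitrogen. O4 stays on C5 in both drawings, and C9 keeps its bromine, methyl group and hydrogen.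

So one carbon changes partners and one small molecule leaves. A chemist planning this wants three answers. How high is the climb? Where on the path does the transition state lie? And do the bonds change together or one after the other?

Two conventions come in at this point, so that the numbers mean the same thing all the way along. Barriers are counted from the minimum at the reactant end of the path; unless something else is named they are given in electronic energy, in the gas phase, at B3LYP-D3(BJ)/def2-SVP. The bond orders are of Wiberg's kind, in the IAO basis and the charges are IAO charges.

Go straight to the top of the climb. Where do C9 and N7 stand there, relative to the carbon each is tied to? At 40% of the stretch of the path in which the bonds change the electronic energy at B3LYP-D3(BJ)/def2-SVP in the gas phase is 45.4 kcal/mol above the minimum at the reactant end of the path, with C9-C1 at 2.20 Å (bond order 0.18), C9-C5 at 1.62 Å (0.77), C1-N7 at 2.19 Å (0.22). The climb itself comes out as a barrier of 45.4 kcal/mol in electronic energy above the minimum at the reactant end of the path at B3LYP-D3(BJ)/def2-SVP in the gas phase. Set beside it stands a barrier of 35.2 kcal/mol in electronic energy above the minimum at the reactant end of the path at ωB97M-V/def2-TZVP//B3LYP-D3(BJ)/def2-SVP in the gas phase.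

Next, the place of that top along the path. The transition state comes at 40% of the stretch of the path in which the bonds change, and judged by how far the bond changes have come, the transition state is central.

Which of the changing bonds has moved furthest by then? At the transition state, C1-N7 is further along than C9-C1, and C1-N7 is further along than C9-C5 at the transition state. As for the two bonds at C9, C9-C5 and C9-C1 are about equally far along at the transition state.

Now take the whole path and ask about the sequence. Along the path the bonds change in one stage. Within that stage, along the path C9-C1 lags behind C1-N7, and along the path C1-N7 changes before C9-C5.

To finish, go to the product end of the stretch and look at C9, now sitting on C1, and at the nitrogen atoms. At 99% of the stretch of the path in which the bonds change the electronic energy at B3LYP-D3(BJ)/def2-SVP in the gas phase is 5.0 kcal/mol below the minimum at the reactant end of the path, with C9-C1 at 1.56 Å (bond order 0.96), C9-C5 at 2.14 Å (0.09), C1-N7 at 2.91 Å (0.00).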